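You asked: how can one saddle point have several barriers, and what does each of them count?

Let us begin with the drawing and with what sits on the reacting atoms: `[CH:9]#[N+:8][S-:7].COC[C:1]1=[CH:2]CCC1>>COC[C@:1]12CCC[C@H:2]1[CH:9]=[N:8][S:7]2`. C1 carries the methoxymethyl group and belongs to the ring of the alkene. C2, at the other end of the double bond, carries one hydrogen. In the other molecule, C9 carries one hydrogen and is triply bonded to N8, and N8 is joined to S7 at the far end. The formal charges are positive on N8 and negative on S7. As drawn, from left to right, this step is a 1,3-dipolar cycloaddition of a nitrile sulfide to an alkene. From the drawing, C9-C2 forms and S7-C1 forms. C2-C1 drops to a single bond, and C9-N8 ends as a double bond.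

What might one foresee from these structures alone? The forecaster reasoned that a high-energy dipole should add quickly. It expected the trisubstituted cyclic alkene to resist that somewhat. For the overall energy, the forecaster reasoned that trading a pi bond and part of the triple bond for two new sigma bonds should release much energy. It expected carbon-sulfur and sulfur-nitrogen bonds to give back less than their oxygen analogues, and it thought the fused bicycle would cost some energy as well.

To put a number on the climb, we need a convention: what follows is electronic energy at ωB97M-V/def2-TZVP on geometries from B3LYP-D3(BJ)/def2-SVP in the gas phase wherever nothing else is named, with each barrier counted from the separated molecules. The bare climb comes out as a barrier of 8.7 kcal/mol in electronic energy above the separated molecules at ωB97M-V/def2-TZVP//B3LYP-D3(BJ)/def2-SVP in the gas phase. The blind forecast of 11.0 kcal/mol for the barrier in electronic energy above the separated molecules at ωB97M-V/def2-TZVP//B3LYP-D3(BJ)/def2-SVP in the gas phase lies 2.3 kcal/mol over the calculated value.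

Now let us walk through the kinds of energy for this one saddle point. Zero-point energy is the vibrational energy that a molecule keeps even at its lowest level. With that term included, the step has a barrier of 10.0 kcal/mol in electronic energy with zero-point energy above the separated molecules at ωB97M-V/def2-TZVP//B3LYP-D3(BJ)/def2-SVP in the gas phase. Enthalpy is the next kind, with a barrier of 9.2 kcal/mol in enthalpy above the separated molecules at ωB97M-V/def2-TZVP//B3LYP-D3(BJ)/def2-SVP in the gas phase. Free energy comes next, with a barrier of 21.2 kcal/mol in free energy (harmonic, 1 atm) above the separated molecules at ωB97M-V/def2-TZVP//B3LYP-D3(BJ)/def2-SVP in the gas phase. The treatment of low modes is a further choice, and it gives a barrier of 21.6 kcal/mol in free energy (low modes after Grimme, 1 atm) above the separated molecules at ωB97M-V/def2-TZVP//B3LYP-D3(BJ)/def2-SVP in the gas phase. The standard state is the final choice, seen in a barrier of 19.3 kcal/mol in free energy (harmonic, 1 M) above the separated molecules at ωB97M-V/def2-TZVP//B3LYP-D3(BJ)/def2-SVP in the gas phase. With both choices made, the step stands at a barrier of 19.7 kcal/mol in free energy (low modes after Grimme, 1 M) above the separated molecules at ωB97M-V/def2-TZVP//B3LYP-D3(BJ)/def2-SVP in the gas phase.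

Where does the step lead? The step has a reaction energy in electronic energy between the minima at the two ends of the path at ωB97M-V/def2-TZVP//B3LYP-D3(BJ)/def2-SVP in the gas phase that comes to -49.2 kcal/mol. It also has a reaction energy in electronic energy between the minima at the two ends of the path at B3LYP-D3(BJ)/def2-SVP in the gas phase that comes to -41.5 kcal/mol. The calculation adds a reaction energy in electronic energy between the separate, relaxed molecules of the two sides at ωB97M-V/def2-TZVP//B3LYP-D3(BJ)/def2-SVP in the gas phase that comes to -56.2 kcal/mol. The blind forecast of -38.0 kcal/mol for the reaction energy in electronic energy between the separate, relaxed molecules of the two sides at ωB97M-V/def2-TZVP//B3LYP-D3(BJ)/def2-SVP in the gas phase lies 18.2 kcal/mol over the calculated value.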